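Start with the bonds that have to be made and broken, labelled here in the reaction as drawn: `C/[CH:6]=[CH:2]/[CH:3]=[CH:1]/Cl.COC(OC)[CH:4]=[O:7]>>COC(OC)[C@@H:4]1[C@H:1](Cl)[CH:3]=[CH:2][C@H:6](C)[O:7]1`. What must be made? C1-C4 forms between the chlorine-bearing end of the diene and the carbonyl carbon, and C6-O7 forms between the methyl-bearing end of the diene and the carbonyl oxygen. What must be broken? Nothing breaks outright. C4-O7 drops to a single bond, C1-C3 and C2-C6 each drop to a single bond, and C3-C2 rises to a double bond. Count the ring in the product and you find six atoms: C1, C3, C2, C6, O7 and C4. The step drawn here, read from left to right, is a hetero-Diels-Alder reaction of a diene with a heterodienophile.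

The saddle point of this step and the minima on both sides were optimised at B3LYP-D3(BJ)/def2-SVP, and at that saddle point the reacting atoms form a ring of six atoms, endo in shape. Every other level you meet here is a single point on those geometries. So ask yourself two things. How high is the barrier at each level? And how far does the number differ from level to level?

The level is B3LYP-D3(BJ)/def2-SVP in the gas phase, the energies are given in electronic energy and a barrier is counted from the separated molecules, unless something else is named. For this step the calculation gives a barrier of 13.2 kcal/mol at B3LYP-D3(BJ)/def2-SVP in the gas phase, in electronic energy, above the separated molecules. Now keep the geometries and change the level: one single point gives a barrier of 18.0 kcal/mol at M06-2X/6-311+G(d,p)//B3LYP-D3(BJ)/def2-SVP in the gas phase, in electronic energy, above the separated molecules. The other single point gives a barrier of 22.4 kcal/mol at ωB97X-D/def2-TZVP//B3LYP-D3(BJ)/def2-SVP in the gas phase, in electronic energy, above the separated molecules.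

And the far end of the path, where the ring is closed? There you have a -32.0 kcal/mol reaction energy at B3LYP-D3(BJ)/def2-SVP in the gas phase, in electronic energy, between the separate, relaxed molecules of the two sides. Next comes a -34.8 kcal/mol reaction energy at M06-2X/6-311+G(d,p)//B3LYP-D3(BJ)/def2-SVP in the gas phase, in electronic energy, between the separate, relaxed molecules of the two sides. The remaining single point gives a -29.2 kcal/mol reaction energy at ωB97X-D/def2-TZVP//B3LYP-D3(BJ)/def2-SVP in the gas phase, in electronic energy, between the separate, relaxed molecules of the two sides.

Now return to the barrier and take the shifts, in the same order of levels. What does the first single point do? Going from B3LYP-D3(BJ)/def2-SVP to M06-2X/6-311+G(d,p)//B3LYP-D3(BJ)/def2-SVP, in electronic energy in the gas phase, raises the barrier, counted from the separated molecules, by 4.8 kcal/mol. And the second? Going from B3LYP-D3(BJ)/def2-SVP to ωB97X-D/def2-TZVP//B3LYP-D3(BJ)/def2-SVP, in electronic energy in the gas phase, raises the barrier, counted from the separated molecules, by 9.2 kcal/mol.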